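Let us draw what we have, starting with one reaction as written: `C[C:4]#[N+:6][CH2-:1].C[C:8]#[C:3]c1cccnc1>>C[C:4]1=[N:6][CH2:1][C:3](c2cccnc2)=[C:8]1C`. On the left stands `[CH2-:1][N+:6]#[C:4]C`, with a methylene end at C1, a methyl group on C4, and N6 between those two carbons. On the alkyne `C[C:8]#[C:3]c1cccnc1`, C8 carries a methyl group and C3 carries the 3-pyridyl ring. The drawing asks for two new bonds: C4-C8 forms and C1-C3 forms. The product `CC1=NCC(c2cccnc2)=C1C` is a ring of five atoms with one nitrogen in it.

Now we rub out one group and write the partner reaction: `C[C:4]#[N+:6][CH2-:1].C[C:8]#[C:3]c1c(F)c(F)c(F)c(F)c1F>>C[C:4]1=[N:6][CH2:1][C:3](c2c(F)c(F)c(F)c(F)c2F)=[C:8]1C`. Everything stays in place except the ring on C3, which is now pentafluorophenyl. The change sits directly on C3, an atom of the forming bond C1-C3, and C8 is its neighbour across the triple bond.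

What should that change do? The forecaster reasoned that the occupied orbital of the dipole would meet the empty orbital of the alkyne. It concluded that the alkyne would decide the barrier. The forecaster judged that the five fluorines would pull electron density out of the triple bond and pull down its empty orbital. It reasoned that the same ring would stabilize negative character developing at the alkyne. The 3-pyridyl ring was thought to offer only weak withdrawal. The forecaster expected the pentafluorophenyl alkyne to have the lower barrier, and it expected a definite gap between the two members.

Before we write any energy on the board, we fix the convention: barriers are counted from the complex of the two partners; unless something else is named they are given in electronic energy, in the gas phase, at ωB97M-V/def2-TZVP//B3LYP-D3(BJ)/def2-SVP. The blind forecast that the pentafluorophenyl member would have the lower barrier holds: the barrier in electronic energy above the complex of the two partners at ωB97M-V/def2-TZVP//B3LYP-D3(BJ)/def2-SVP in the gas phase for the 3-pyridyl member, 13.7 kcal/mol, is higher than that for the pentafluorophenyl member, 11.0 kcal/mol. The barrier in electronic energy above the complex of the two partners at ωB97M-V/def2-TZVP//B3LYP-D3(BJ)/def2-SVP in the gas phase of the 3-pyridyl member lies 2.7 kcal/mol above that of the pentafluorophenyl member. As for the size of that gap, the blind forecast of 2.5 kcal/mol for the gap by which the pentafluorophenyl member would lie below the other, both barriers taken in electronic energy above the complex of the two partners at ωB97M-V/def2-TZVP//B3LYP-D3(BJ)/def2-SVP in the gas phase, came out 0.2 kcal/mol too small, which counts as a hit.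

We turn to the two transition states. For the terms we use there, by bond order is meant the Wiberg bond order in the IAO basis, by charge the IAO charge, at B3LYP-D3(BJ)/def2-SVP. Where on the path does each member stand? The transition state is early in both members. Then we take C1-C3, the bond at the changed carbon, and C4-C8, the bond at its neighbour, along with the atoms at their ends. The two members are about the same in the mean share of their change in bond order that the two forming bonds have made, the charge on C4, the charge on C1, the charge on C3 and the synchronicity, all at the transition state. That leaves one atom on the board, C8, the alkyne carbon with the methyl group. The charge on C8 at the transition state of the pentafluorophenyl member, -0.01 e, is more positive than that at the transition state of the 3-pyridyl member, -0.04 e.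

Where does each step end, once the ring is closed? The reaction energy in electronic energy between the minima at the two ends of the path at ωB97M-V/def2-TZVP//B3LYP-D3(BJ)/def2-SVP in the gas phase for the pentafluorophenyl member, -92.6 kcal/mol, is lower than that for the 3-pyridyl member, -90.7 kcal/mol. The last pair on the board starts with a barrier for the 3-pyridyl member of 11.7 kcal/mol in electronic energy above the complex of the two partners at B3LYP-D3(BJ)/def2-SVP in the gas phase. Beside it stands a barrier for the pentafluorophenyl member of 9.7 kcal/mol in electronic energy above the complex of the two partners at B3LYP-D3(BJ)/def2-SVP in the gas phase.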